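The groups on and next to the reacting atoms can be read from the drawing of the step: `[H]/N=[C:1](/N/[C:4](N)=[CH:9]\O)[NH2:2]>>[H]/N=[C:1]1/N[C@@:4]1(N)[C@@H:9](O)[NH2:2]`. What changes in this step is this: a carbon-carbon bond forms, a carbon-nitrogen bond forms, a carbon-nitrogen bond breaks and a carbon-carbon double bond becomes a single bond; the class of this step holds steps that start from one molecule, taken from two public data sets and computed anew, that share one pattern of such changes with it. The sorting looks at the changing bonds and at which of them share an atom, at nothing beyond in the molecule; the members hold up to 10 non-hydrogen atoms.

The reactant is an open chain. C1 is the central carbon of a guanidine unit: it carries an imine nitrogen, the amino nitrogen N2 and a bridging nitrogen with one hydrogen. That bridging nitrogen leads on to C4, which bears an amino group of its own and is joined by a double bond to C9. C9 carries one hydrogen and a hydroxyl group, which makes this end of the chain an enol. C1 and C4 stand on either side of the bridging nitrogen, and N2 and C9 stand at opposite ends of the path through it. In this one step C1-C4 forms, N2-C9 forms, C1-N2 breaks and C4-C9 drops to a single bond. At the saddle point the reacting atoms C1, C4, C9 and N2 form a ring of four atoms. The product holds a new three-membered ring of C1, C4 and the bridging nitrogen. In it C1 bears the imine nitrogen as its one group outside the ring, C4 bears its amino group and C9, and C9 bears N2, the hydroxyl group and one hydrogen.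

Gas phase, electronic energies, barriers from the minimum at the reactant end of the path; the geometries come from B3LYP-D3(BJ)/def2-SVP. This step's barrier is 83.2 kcal/mol at B3LYP-D3(BJ)/def2-SVP and 81.9 kcal/mol at ωB97M-V/def2-TZVP: it moves by -1.3 kcal/mol. The 182 steps of its class computed alike show -1.7 kcal/mol in the median for that change, eight of ten between -3.8 kcal/mol and +2.4 kcal/mol: this step lies inside that span. A median move of -1.7 kcal/mol is less than the scatter around it: the allowance counts for more than the median; for a next step computed alike expect the barrier at ωB97M-V/def2-TZVP within 4.1 kcal/mol of its barrier at B3LYP-D3(BJ)/def2-SVP plus the class's median: it held in eight of ten or more of these steps. This step's own barriers, 83.2 kcal/mol at B3LYP-D3(BJ)/def2-SVP and 81.9 kcal/mol at ωB97M-V/def2-TZVP, differ by 1.3 kcal/mol; the sum with the median, 81.5 kcal/mol, is 0.4 kcal/mol off, within the allowance. This step is one of the 182 steps counted.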